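`O=[CH:12][CH2:7][C@@H:13]1N[C@@H:14]1[CH3:8]>>N([CH:13]=[CH2:7])[CH:14]=[CH2:8].O=[CH2:12]` is the first reaction, and `C[C:9](C)([CH:3]=O)[CH:6](O)[CH3:11]>>C[C:9](C)=[CH:6]O.O=[CH:3][CH3:11]` is the second reaction. Each drawing has one molecule on its left side and two molecules on its right side.

The first reaction starts from a three-membered ring of two carbons and one nitrogen, an aziridine. The ring carbon C14 bears a methyl group, and the carbon of that methyl group is C8. The other ring carbon, C13, bears a side chain of two carbons: a methylene carbon, C7, and then an aldehyde carbon, C12, with its oxygen. The hydrogen H8 is one of the three on C8. Counted off the drawing, the molecule holds nine hydrogens: one on C12, two on C7, one on each ring carbon, three on C8 and one on the nitrogen.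

Six atoms carry the change. Read around, they run from C12 to H8, on to C8, C14, C13 and C7, and back to C12, and at the transition state they form a ring of six atoms. The nitrogen stands outside that ring, bonded to C13 and to C14 on both sides of the arrow.

Three bonds break. C8-H8 breaks, and the methyl group gives up H8. C14-C13 breaks, and the three-membered ring opens. C7-C12 breaks, and the aldehyde carbon parts from the side chain. One bond forms: C12-H8 forms, and the aldehyde carbon takes up the hydrogen that the methyl group gave up. Two bonds change their order as drawn. C8-C14 rises to a double bond. C13-C7 rises to a double bond.

At the end two molecules stand where one stood. The nitrogen keeps its hydrogen and now holds two vinyl groups, one made of C13 and C7, the other of C14 and C8, and the ring is gone. The carbon C12 keeps its oxygen and its own hydrogen, gains H8 and is now the carbon of formaldehyde. Of the five carbons on the left, four stay with the nitrogen and one goes with the oxygen.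

Each barrier is counted from the minimum at the reactant end of the path; all stand at ωB97M-V/def2-TZVP on geometries from B3LYP-D3(BJ)/def2-SVP in the gas phase. Temperature 298.15 K; zero-point and thermal terms from a frequency calculation at B3LYP-D3(BJ)/def2-SVP. From electronic energy to free energy, the first reaction's barrier in kcal/mol reads 81.1 (electronic energy), 76.6 (zero-point energy added), 76.3 (enthalpy), 77.5 (free energy, harmonic, 1 atm), 77.2 (free energy, low modes after Grimme, 1 M).

The second reaction starts from a molecule with no ring at all. Its central carbon, C9, has four carbon neighbours: two methyl groups, the aldehyde carbon C3 and the carbon C6. The carbon C6 bears a hydroxyl group, one hydrogen and the methyl group C11. The aldehyde group stands on C9 and the hydroxyl group on C6, two neighbouring carbons. Counted off the drawing, the molecule holds twelve hydrogens: nine on its three methyl groups, one on C3, one on C6 and one on the hydroxyl oxygen.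

Four atoms carry the change, C3, C9, C6 and C11, and at the transition state they form a ring of four atoms. Two bonds break. C9-C3 breaks, and the aldehyde carbon parts from the central carbon. C6-C11 breaks, and the methyl group parts from the carbon that bears the hydroxyl group. One bond forms: C11-C3 forms, and the methyl group ends up on the aldehyde carbon. C9-C6 rises to a double bond. Every hydrogen stays on the atom that held it on the left, and no hydrogen carries a label in this drawing.

At the end two molecules stand here too. C9 keeps its two methyl groups. C6 keeps its hydroxyl group and its hydrogen. The double bond between them, with the hydroxyl group on one of its carbons, marks an enol. C3 keeps its oxygen and its hydrogen, takes up C11 and is now the aldehyde carbon of acetaldehyde. Of the six carbons on the left, four stay with the hydroxyl oxygen and two go with the aldehyde oxygen.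

The barrier of the second reaction, kind by kind, in kcal/mol: 80.8 (electronic energy), 78.5 (with zero-point energy), 78.3 (enthalpy), 79.2 (free energy, harmonic, 1 atm), 78.8 (free energy, low modes after Grimme, 1 M).

Set the aziridine beside the hydroxy aldehyde, and one or more of the bonds that form or break in the first reaction end at a hydrogen atom, in the second reaction none does; both start from one molecule and end as more than one; the two are paired because their electronic barriers lie within 5.0 kcal/mol, their heavy atoms within three, they share no molecule and are not of one class.

The two drawings share several things. On each left side stands an aldehyde group, and on each right side stands a simple aldehyde, formaldehyde in the one drawing and acetaldehyde in the other. Each aldehyde carbon leaves its old chain, and each drawing loses two carbon-carbon bonds. Each right side also holds a new carbon-carbon double bond: two of them in the product with the nitrogen, one in the enol.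

The drawings part on much else. The aziridine carries a ring and a nitrogen; the hydroxy aldehyde carries neither, and it has a second oxygen. What travels differs too: a single hydrogen in the first reaction, a methyl group in the second. The bond that forms on the aldehyde carbon joins it to hydrogen in the first reaction and to carbon in the second. The reacting atoms form a ring of six in the first reaction and a ring of four in the second. Three bonds break in the first reaction, two in the second, and one forms in each. Each left side is still a single molecule.

Moving the standard state from 1 atm to 1 M leaves both free-energy barriers as they are: in each reaction one species goes in and one saddle point comes out. What is left of the last step once the standard state is set aside, -0.3 in the first reaction and -0.4 kcal/mol in the second, is the low modes' treatment after Grimme.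

The two barriers, within 1.0 kcal/mol of each other in electronic energy, lie 1.6 kcal/mol apart in free energy (low modes after Grimme, 1 M), the second reaction's the higher. Zero-point energy changes the first reaction's barrier less the second's by -2.2, the step to enthalpy by -0.1, the step to free energy by +0.3 and the last step by +0.1 kcal/mol: -1.9 kcal/mol in all, from +0.3 kcal/mol in electronic energy to -1.6 kcal/mol in free energy (low modes after Grimme, 1 M); a plus raises the first reaction's barrier against the second's. No other step moves the gap as far as zero-point energy does; that step leads in 81 of every 100 pairs of this kind (a hydrogen at the changing bonds in one reaction alone; both from one molecule to more than one) drawn as this one is, computed alike, in which one step leads at all. Adding zero-point energy moves the first reaction's barrier by -4.5 and the second reaction's by -2.3 kcal/mol: the first reaction's step is the lower by 2.2 kcal/mol.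

C8-H8 is a bond of the methyl group on the ring carbon C14 in the aziridine as drawn, and it breaks there. Bond by bond, the first reaction has nine modes above 2,500 cm-1 in the reactant and eight at the saddle point; the second has twelve and twelve; in both the first count equals the number of bonds to hydrogen atoms; in the first reaction one bond to hydrogen breaks, C8-H8, and one such mode is missing at the saddle point; in the second reaction none breaks and none is missing. Taking the stretches of bonds to hydrogen apart from everything else, the modes above 2,500 cm-1 move the first reaction's barrier by -3.9 and the second's by +0.1 kcal/mol: the first reaction's part is the lower by 4.0 kcal/mol; all other modes together move the first's by -0.6 and the second's by -2.4 kcal/mol.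

The aziridine hands one hydrogen on to the carbon of formaldehyde, and in this pair, as in 82 of 100 of its kind, the lower zero-point step is that of the reaction with a hydrogen among the atoms whose bonds form or break; here every pair of the kind is counted, whichever step leads, and only the two zero-point steps are compared. In the first reaction one stretch of a bond to hydrogen, a mode above 2,500 cm-1, is there in the reactant and not at the saddle point: that of the bond that breaks; its zero-point energy comes off the barrier; all other modes together take back 1.8 kcal/mol of the 4.0 kcal/mol that the modes above 2,500 cm-1 put between the two zero-point steps.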